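`[H]/N=[C:7](/C)[O:3]C[C:4](C)=[CH2:1]`

Four atoms, C7, C1, C4 and O3, make up the ring of reacting atoms at the saddle point of this reaction: `[H]/N=[C:7](/C)[O:3]C[C:4](C)=[CH2:1]>>[H]/N=[C:7](/C)[CH2:1][C:4]1(C)C[O:3]1`. This step is classed by the bonds that change in it: a carbon-carbon bond forms, a carbon-oxygen bond forms, a carbon-oxygen bond breaks and a carbon-carbon double bond becomes a single bond; the other members are steps that start from one molecule, taken from a public data set and computed anew, that share this pattern. Membership goes by the changing bonds and by which of them share an atom, not by what else the molecule bears; the largest member has 10 non-hydrogen atoms.

The starting molecule is an open chain with no formal charge. C7 carries a methyl group, a double bond to a nitrogen that bears one hydrogen, and a single bond to O3. From O3 a methylene group leads to C4, which carries a second methyl group and a double bond to the terminal methylene carbon C1. In the step, C7-O3 breaks and C7-C1 forms, so C7 exchanges its oxygen for the terminal carbon. C4-O3 forms, and C4-C1 drops to a single bond. The product holds a new three-membered ring, an epoxide, made of one oxygen and two carbons. C4 is the ring carbon with the methyl group, and it also bears C1 outside the ring. C1 is now a methylene link between that ring and C7. C7 now bears this link in place of the oxygen. O3 now has two carbon neighbours, both in the ring.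

B3LYP-D3(BJ)/def2-SVP, gas phase, for energies, geometries and harmonic frequencies alike; in this class one molecule passes through the saddle point, and both barriers count from the minimum at the reactant end of the path. Vibrations keep half a quantum each even at absolute zero: the zero-point energy; its change on the way to the saddle point goes into the barrier. This step's barrier goes from 74.8 kcal/mol in electronic energy to 72.4 kcal/mol with zero-point energy: by -2.4 kcal/mol. 120 steps of the class are counted: their median correction is -2.5 kcal/mol, and four of five run from -3.4 kcal/mol to -1.7 kcal/mol; this step's correction lies inside that range. With 2.5 kcal/mol taken off, the electronic barrier met the barrier with zero-point energy within 0.9 kcal/mol in at least four of five counted steps; the same serves for a further step of the class. Here: 72.3 kcal/mol with the median correction, 72.4 kcal/mol by the calculation: 0.1 kcal/mol apart, inside the margin.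

How often such an estimate holds was counted on some computed cases of the class; for further cases it may hold less often.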